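`O[CH:7]=[O:3].CC[C:5](O)([OH:8])[CH3:1]`

Bonds to watch: C7-C1 and O3-H8 to make, C1-C5 and H8-O8 to break, in `O[CH:7]=[O:3].CC[C:5](O)([OH:8])[CH3:1]>>CC[C:5](O)=[O:8].O[CH:7]([OH:3])[CH3:1]`. The class of this step gathers steps that start from two molecules, drawn from a public data set and recomputed at one level, in each of which, as here, a carbon-carbon bond forms, a hydrogen-oxygen bond forms, a carbon-carbon bond breaks, a hydrogen-oxygen bond breaks, a carbon-oxygen single bond becomes a double bond and a carbon-oxygen double bond becomes a single bond. The sorting looks at the changing bonds and at which of them share an atom, at nothing beyond in the molecules; the members hold up to 10 non-hydrogen atoms.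

Notes to self on the two molecules. `[O:3]=[CH:7]O` is formic acid: C7 carries a hydrogen, a hydroxyl group and the doubly bonded O3. `CC[C:5]([CH3:1])(O)[OH:8]` is butane-2,2-diol, with two hydroxyl groups on C5, one of them the O8-H8 group; the other two substituents on C5 are an ethyl group and the methyl carbon C1. C5 has four single bonds, all to non-hydrogen atoms. C1 changes partner: C1-C5 breaks and C7-C1 forms. H8 changes partner as well: H8-O8 breaks and O3-H8 forms. C5-O8 rises to a double bond and C7-O3 drops to a single bond. At the saddle point the reacting atoms form a ring of six atoms, running C7, C1, C5, O8, H8, O3. New in the products: `CC[C:5](=[O:8])O`, propanoic acid, has C5 bearing the ethyl group, a hydroxyl group and the doubly bonded O8; `[CH3:1][CH:7](O)[OH:3]`, ethane-1,1-diol, has C7 bearing a hydrogen, the methyl carbon C1, its original hydroxyl group and the new hydroxyl group O3-H8.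

Both barriers count from the separated molecules, at B3LYP-D3(BJ)/def2-SVP, with geometries and harmonic frequencies of that level, as ideal gases at 298.15 K and 1 atm each; in this class two molecules meet at the saddle point. To reach a free energy of activation the electronic barrier is corrected for zero-point energy, for thermal enthalpy and, through minus the temperature times its change, for entropy. This step's barrier goes from 60.6 kcal/mol in electronic energy to 70.2 kcal/mol in free energy: by +9.6 kcal/mol. By itself the entropy term is +12.4 kcal/mol: two molecules that moved freely are one unit at the saddle point, and that motion is now vibration. +10.8 kcal/mol is the median correction over 109 of the class's steps, and +9.4 kcal/mol to +12.7 kcal/mol holds four in five of them; the step told here lies inside that range. For a further step of the class: its electronic barrier plus 10.8 kcal/mol, margin 1.9 kcal/mol: enough in at least four of five counted steps. Here: 60.6 kcal/mol plus 10.8 kcal/mol makes 71.4 kcal/mol, against 70.2 kcal/mol computed: 1.2 kcal/mol apart, inside the margin. With the geometries unchanged, a better level, ωB97M-V/def2-TZVP, gives this step an electronic barrier of 72.6 kcal/mol.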